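In `C[NH:6][CH:9](N)[O:1][C:7](C)(C)C>>C[NH:6][C:7](C)(C)C.N[CH:9]=[O:1]` the bond to make is C7-N6, and the bonds to break are C7-O1 and C9-N6. What changes in this step is this: a carbon-nitrogen bond forms, a carbon-nitrogen bond breaks, a carbon-oxygen bond breaks and a carbon-oxygen single bond becomes a double bond; the class of this step holds steps that start from one molecule, taken from two public data sets and computed anew, that share one pattern of such changes with it. Membership goes by the changing bonds and by which of them share an atom, not by what else the molecule bears; the largest member has 10 non-hydrogen atoms.

The starting material `C[NH:6][CH:9](N)[O:1][C:7](C)(C)C` is a single open-chain molecule built round C9, a carbon that carries one hydrogen, an amino group, N6 and O1. N6 is a nitrogen with a methyl group and one hydrogen on it, bonded to C9. O1 is the oxygen that bridges C9 and C7. C7 is the centre of a tert-butyl group, with three methyl groups on it and O1 as its fourth neighbour. Nothing in the drawing carries a formal charge, on either side of the arrow. At the saddle point the reacting atoms C7, O1, C9 and N6 form a ring of four atoms. Two molecules come out of the step. In the amine `C[NH:6][C:7](C)(C)C`, N6 now bears the tert-butyl group through the new bond to C7, beside its methyl group and its hydrogen. In formamide, `N[CH:9]=[O:1]`, C9-O1 rises to a double bond, and C9 now bears that oxygen, the amino group and its hydrogen.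

On geometries from B3LYP-D3(BJ)/def2-SVP throughout: electronic energies in the gas phase, with barriers from the minimum at the reactant end of the path. This step's barrier reads 65.9 kcal/mol at B3LYP-D3(BJ)/def2-SVP and 70.7 kcal/mol at ωB97M-V/def2-TZVP, a move by +4.8 kcal/mol. Its class, 128 steps computed alike, has a median of +1.0 kcal/mol for that change, with eight of ten from -1.4 kcal/mol to +4.9 kcal/mol: this step lies inside that span. Here the allowance outweighs the class's median move, +1.0 kcal/mol; for a next step of this class computed alike, add the class's median to its barrier at B3LYP-D3(BJ)/def2-SVP and allow 3.9 kcal/mol either way for the barrier at ωB97M-V/def2-TZVP: the sum lay that near in eight of ten or more of the steps counted. This step's own barriers, 65.9 kcal/mol at B3LYP-D3(BJ)/def2-SVP and 70.7 kcal/mol at ωB97M-V/def2-TZVP, differ by 4.8 kcal/mol; with the median added the sum reads 66.9 kcal/mol and misses by 3.8 kcal/mol: within the allowance. This step belongs to the 128 steps counted.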